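Start at the reactant end of the path, with every bond still as drawn on the left of this scheme: `c1ccc([C:4]#[N+:8][S-:5])cc1.C1CC1[C:3]#[CH:9]>>c1ccc(-[c:4]2[n:8][s:5][c:3](C3CC3)[cH:9]2)cc1`. As drawn, from left to right, this step is a 1,3-dipolar cycloaddition of a nitrile sulfide to an alkyne.

Read the left side as you would sketch it on a pad. One partner has a phenyl ring on C4, and C4 is triply bonded to N8. N8 carries a formal plus charge and is bonded to S5, which carries a formal minus charge. The other partner is a terminal alkyne: C3 bears the cyclopropyl ring, C3 is triply bonded to C9, and C9 bears the one alkyne hydrogen.

Now the right side. The product has a new five-membered ring holding nitrogen and sulfur next to each other, with a phenyl group on one ring carbon and the cyclopropyl ring on another. Matching the labels, two bonds form: C4-C9 and S5-C3. The alkyne carbon with the hydrogen is joined to the carbon that bears the phenyl ring, and the alkyne carbon with the cyclopropyl ring is joined to sulfur. The phenyl and cyclopropyl rings come through as drawn.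

Next, the ground rules for the numbers. The setting, unless another is named: electronic energy, B3LYP-D3(BJ)/def2-SVP, the gas phase, with a barrier measured from the complex of the two partners. Bond orders are Wiberg bond orders in the IAO basis.

Three things are open for anyone planning this reaction: where the transition state lies, how high it stands, and how much of the bond change has been made there.

Where does the transition state lie? 20% of the stretch of the path in which the bonds change lies before the transition state. How high does it stand? The calculation finds a barrier of 15.9 kcal/mol in electronic energy above the complex of the two partners at B3LYP-D3(BJ)/def2-SVP in the gas phase. Beside that figure stands a barrier of 18.9 kcal/mol in electronic energy above the complex of the two partners at ωB97M-V/def2-TZVP//B3LYP-D3(BJ)/def2-SVP in the gas phase. How much of the bond change has been made at the transition state? At the transition state the two forming bonds stand, on average, at 18% of their change in bond order; under 40% counts as early and over 60% as late, so it is early; the per cent of the stretch measures something else, the place on the way. Along the path the bonds change in one stage.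

On a sketch, the atoms to watch are C4 and C9, then S5 and C3. Take a ruler to C4-C9 and S5-C3: once 24% of the stretch of the path in which the bonds change lies behind, the electronic energy at B3LYP-D3(BJ)/def2-SVP in the gas phase has come to 15.6 kcal/mol above the complex of the two partners; C4-C9 measures 2.17 Å (bond order 0.33), S5-C3 measures 2.82 Å (0.24). Then the same ruler goes on C4-C9 and S5-C3 once more: once 74% of that stretch lies behind, the energy has come to -33.5 kcal/mol; C4-C9 measures 1.52 Å (bond order 1.08), S5-C3 measures 2.24 Å (0.86).

Note that the point at 74% of that stretch is not the path's end: its energy stands 37.8 kcal/mol above the minimum at the product end of the path. The step comes out with a -71.3 kcal/mol reaction energy in electronic energy between the minima at the two ends of the path at B3LYP-D3(BJ)/def2-SVP in the gas phase.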